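In `FC(F)(F)[C:5](=[CH2:4])[N-:6][N+:2]#[C:9]C1CC1>>FC(F)(F)[C:5]1=[N:6][N:2]=[C:9](C2CC2)[CH2:4]1`, a cyclopropyl group sits on C9, and C9 is triply bonded to N2. The trifluoromethyl group sits on C5, the carbon next to the methylene end C4. N6 carries the formal negative charge and N2 the formal positive charge, and the open chain C4, C5, N6, N2, C9 links the methylene end to C9.

The step drawn here, read from left to right, is a 1,5-electrocyclisation of an N-vinyl nitrile imine.

The product is a ring of five atoms. The one new bond is C9-C4, which closes that ring. C5-C4 drops to a single bond, N6-C5 rises to a double bond, and C9-N2, triple as drawn in the reactant, is a double bond in the product. How far has the closure come at the saddle point? How much of the rebonding along the chain has happened there? Does charge pass between the two ends of the chain on the way?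

The bond orders are of Wiberg's kind, in the IAO basis and the charges are IAO charges, at B3LYP-D3(BJ)/def2-SVP. The optimised saddle point has C9-C4 measuring 2.36 Å at the transition state, set against C9-C4 measuring 1.51 Å at the product end of the path. The new bond shows a bond order of 0.34 for C9-C4 at the transition state, and C9-C4 has made 27% of its change in bond order. Along the chain, the same structure has a bond order of 1.51 for C5-C4 and a bond order of 1.35 for N6-C5. Toward C9, it has a bond order of 2.01 for C9-N2 and a bond order of 1.33 for N6-N2. Where on the path does this structure lie? The transition state is early, and the path has a single stage.

Charge is the next question. Across the path, the ends of the chain begin with 0.02 e on C9 at the reactant end of the path and -0.36 e on C4. Next come 0.07 e on C9 at the transition state and -0.37 e on C4.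

How high is the climb to this structure? The level is M06-2X/def2-TZVP//B3LYP-D3(BJ)/def2-SVP in the gas phase, the energies are given in electronic energy and a barrier is counted from the minimum at the reactant end of the path, unless something else is named. The calculation gives a barrier of 18.7 kcal/mol at M06-2X/def2-TZVP//B3LYP-D3(BJ)/def2-SVP in the gas phase, in electronic energy, above the minimum at the reactant end of the path. How does a surrounding continuum bear on the height? Going from the gas phase to a conductor-like polarizable continuum model of acetonitrile at B3LYP-D3(BJ)/def2-SVP, in electronic energy, lowers the barrier, counted from the reactant at its lowest located minimum, by 2.3 kcal/mol. Where does the step end? The ring closure comes out with a reaction energy of -40.7 kcal/mol at M06-2X/def2-TZVP//B3LYP-D3(BJ)/def2-SVP in the gas phase, in electronic energy, between the minima at the two ends of the path.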